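I read the drawn structures before anything else. The hydrogen member has the reactant `Nc1[cH:9][cH:3][cH:8][nH:4]1`, a five-membered ring with an amino group on the ring carbon between N4 and C9. The methyl member has `C[n:4]1c(N)[cH:9][cH:3][cH:8]1`, the same ring with the same amino group. One thing is changed: the group on N4, a hydrogen in one case and a methyl group in the other.

Which bonds must change? H9 sits on C9 in the reactant and on C3 in the product. C9-H9 breaks. C3-H9 forms. C9 and C3 are neighbours in the ring. The product of the hydrogen member is drawn as `NC1=[C-:9][CH2:3][CH+:8][NH:4]1`, with a formal negative charge on C9 and a formal positive charge on C8.

Where does the varied group sit? N4 is bonded to C8, and C8 is bonded to C3. N4 itself has no forming or breaking bond to H9. I commit to that: the change sits next to the carbon drawn with the positive charge.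

Now the expectation from the structures alone. The forecaster reasoned that the methyl group would push electron density onto N4 and make it a better donor toward the positive centre at C8. It expected that to stabilise the product, and to a lesser extent the transition state, where the positive charge would be partly developed. The forecaster thought that the negative centre at C9 would feel no comparable effect. It argued that the reactant would change hardly at all with the methyl group. The forecaster therefore expected the methyl member to have the lower barrier, with a gap that should stay small.

I need energies now, and their convention: what follows is electronic energy at ωB97X-D3/def2-TZVP in the gas phase wherever nothing else is named, with each barrier counted from the reactant as the data set optimised it. The energies at ωB97X-D3/def2-TZVP are those of the data set of Grambow, Pattanaik and Green; the set checked for each saddle point that the motion of the imaginary mode fits the bonds that change and reports no path followed down from any of them; bond orders, charges and any energy named at B3LYP-D3(BJ)/def2-SVP are ours, on the data set's geometries.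

On which member: the blind forecast that the methyl member would have the lower barrier holds: the barrier in electronic energy at ωB97X-D3/def2-TZVP in the gas phase (above the reactant as the data set optimised it) for the hydrogen member, 82.1 kcal/mol, is higher than that for the methyl member, 80.4 kcal/mol. I put the two barriers side by side, and the barrier in electronic energy at ωB97X-D3/def2-TZVP in the gas phase (above the reactant as the data set optimised it) of the methyl member lies 1.7 kcal/mol below that of the hydrogen member. As to the size of that gap, the blind forecast of 2.5 kcal/mol for the gap by which the methyl member would lie below the other, both barriers taken in electronic energy at ωB97X-D3/def2-TZVP in the gas phase (above the reactant as the data set optimised it), came out 0.8 kcal/mol too large, which counts as a hit.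

Next I look at the saddle points themselves. I need a scale for the bonds: bond orders are Wiberg bond orders in the IAO basis, at B3LYP-D3(BJ)/def2-SVP on the data set's geometries. For C3-H9 and C9-H9 the calculation finds that the two members are about the same in the mean share of their change in bond order that the two forming and breaking bonds have made, the share of its change in bond order that C3-H9 has made, the share of its change in bond order that C9-H9 has made and the synchronicity, all at the transition state. On the position of the saddle point, the transition state is late in both members.

What remains is the product side of each step. There the reaction energy in electronic energy at ωB97X-D3/def2-TZVP in the gas phase (between the two sides as the data set optimised them) for the methyl member, 72.8 kcal/mol, is lower than that for the hydrogen member, 75.4 kcal/mol.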